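`O=C(c1ccc([C:7]#[N+:5][S-:8])cc1)C(F)(F)F.Br[C:1]#[CH:2]`

Start with the bonds to be made and changed: find C7-C1, S8-C2, C7-N5 and C1-C2 in this reaction, atom by atom: `O=C(c1ccc([C:7]#[N+:5][S-:8])cc1)C(F)(F)F.Br[C:1]#[CH:2]>>O=C(c1ccc(-[c:7]2[n:5][s:8][cH:2][c:1]2Br)cc1)C(F)(F)F`. The step drawn here, read from left to right, is a 1,3-dipolar cycloaddition of a nitrile sulfide to an alkyne.

What does each side bring? On the left you have the nitrile sulfide `O=C(c1ccc([C:7]#[N+:5][S-:8])cc1)C(F)(F)F`. Its benzene ring carries two groups para to each other: a carbonyl carbon bearing a trifluoromethyl group, and C7. C7 is triply bonded to N5, which bears the formal positive charge, and N5 is singly bonded to S8, which bears the formal negative charge. S8 carries nothing else. The partner is bromoethyne, `[CH:2]#[C:1]Br`, where C1 carries the bromine, C2 carries the hydrogen, and a triple bond joins the two.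

And on the right? One molecule stands there, `O=C(c1ccc(-c2nscc2Br)cc1)C(F)(F)F`, with no formal charges. Its new ring has five members: one nitrogen, one sulfur and three carbons.

Which bonds are new? The new bond C7-C1 joins the carbon that carries the benzene ring to the carbon that carries the bromine. The new bond S8-C2 joins the sulfur to the carbon that carries the hydrogen.

And which are gone? You will find no bond that breaks outright: C7-N5 and C1-C2, each triple on the left, are double bonds in the ring as drawn on the right.

One set of geometries, optimised at B3LYP-D3(BJ)/def2-SVP, serves both levels; a reaction energy is the difference between the separate, relaxed molecules of the two sides; the comparison is of electronic energies in the gas phase. For this step the calculation gives a reaction energy of -84.7 kcal/mol at M06-2X/def2-TZVP and of -92.1 kcal/mol at ωB97M-V/def2-TZVP; that is a shift of -7.4 kcal/mol. Over 396 counted steps of this class, the median shift is -6.8 kcal/mol, with eight of ten between -7.8 kcal/mol and -5.9 kcal/mol; this step is among those counted and lies inside that span. With a further step of this class in hand, take 6.8 kcal/mol off its reaction energy at M06-2X/def2-TZVP to estimate the one at ωB97M-V/def2-TZVP; 1.0 kcal/mol is the margin, that span's farthest reach from its median; such a margin covers the move from one level to the other and says nothing of the error left at the second. Applied to this step, the rule turns -84.7 kcal/mol into -91.5 kcal/mol (less 6.8 kcal/mol), where ωB97M-V/def2-TZVP gives -92.1 kcal/mol, a gap of 0.6 kcal/mol, inside the margin.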